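Start with what sits on the reacting atoms in `N#Cc1cccc([C@@H:3]2[CH:6]=[CH:9][O:4]2)c1>>N#Cc1cccc(/[CH:3]=[CH:6]/[CH:9]=[O:4])c1`. The step drawn here, read from left to right, is a four-electron ring opening of a 2H-oxete.

The reactant holds a four-membered ring of three carbons and one oxygen, with a benzene ring attached to it. C3 is the saturated carbon of that ring: it bears one hydrogen and the benzene ring, and it is bonded to O4 and to C6. It is a stereocentre, drawn as a single configuration. C6 and C9 are the two alkene carbons of the ring, joined by a double bond, and each carries one hydrogen and no other group. C9 is also bonded to O4, so the oxygen stands between C9 and C3. The cyano group sits on the benzene ring, meta to the carbon that holds C3, and it is attached to none of the four reacting atoms. The benzene ring on C3 is the one group beyond hydrogen that any of these atoms carries.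

Across the step, O4-C3 breaks, and this opens the ring to a chain running through C3, C6, C9 and O4. O4-C9 rises to a double bond, C6-C3 rises to a double bond, and C9-C6 drops to a single bond. The product is an open-chain unsaturated aldehyde: C9 now bears a carbonyl oxygen and one hydrogen, and C3 is an alkene carbon with no stereocentre, in a new double bond drawn trans. The cyano group and the benzene ring are drawn unchanged.

Counted from the reactant at its lowest located minimum: electronic energies, gas phase, geometries from B3LYP-D3(BJ)/def2-SVP throughout. This step's barrier reads 18.0 kcal/mol at B3LYP/def2-SVP and 18.0 kcal/mol at B3LYP-D3(BJ)/def2-SVP, a move by 0.0 kcal/mol. Of its class 206 steps are computed alike: for them that move has a median of -0.5 kcal/mol, and eight of ten lie between -0.9 kcal/mol and 0.0 kcal/mol: this step lies at the upper edge of that span. A small median move, -0.5 kcal/mol: on a next step of this class computed alike allow for 0.5 kcal/mol around the barrier at B3LYP/def2-SVP with the median added: so near the sum came to the barrier at B3LYP-D3(BJ)/def2-SVP in eight of ten or more of these steps. For this step too the sum came within the allowance: 17.5 kcal/mol, 0.5 kcal/mol from its barrier at B3LYP-D3(BJ)/def2-SVP.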